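What has to be made in `C/[CH:5]=[CH:8]/[CH:4]=[O:6].C[C:1](C)=[CH:2]c1ccco1>>C[C@H:5]1[CH:8]=[CH:4][O:6][C:1](C)(C)[C@@H:2]1c1ccco1`? C5-C2 forms, joining C5, the carbon that carries the methyl group, to C2, the carbon that carries the furan ring. O6-C1 forms as well, joining the carbonyl oxygen to the carbon that carries two methyl groups. And what has to be broken? No bond breaks outright: C5-C8, C4-O6 and C2-C1 each drop to a single bond, and C8-C4 rises to a double bond.

As drawn, from left to right, this step is a hetero-Diels-Alder reaction of a heterodiene with an alkene.

On which structures do the energies stand? The saddle point and the minima on both sides were optimised at B3LYP-D3(BJ)/def2-SVP in the gas phase, and every other level here is a single point on those geometries. At the saddle point the reacting atoms form a ring of six atoms, and its shape is exo. Three things remain to be known. How high is the barrier at the level that found these structures? What is the reaction energy there? And how far from those numbers does each other level stand?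

Energies are given in electronic energy at B3LYP-D3(BJ)/def2-SVP in the gas phase and a barrier is counted from the separated molecules, unless something else is named. For the saddle point, the calculation gives an 18.9 kcal/mol barrier at B3LYP-D3(BJ)/def2-SVP in the gas phase, in electronic energy, above the separated molecules. For the step as a whole there is a reaction energy of -25.9 kcal/mol at B3LYP-D3(BJ)/def2-SVP in the gas phase, in electronic energy, between the separate, relaxed molecules of the two sides.

Can those two numbers be trusted to stay put when the basis set alone is changed? A single point on the same structures returns a 23.8 kcal/mol barrier at B3LYP-D3(BJ)/def2-TZVP//B3LYP-D3(BJ)/def2-SVP in the gas phase, in electronic energy, above the separated molecules. Beside it stands a reaction energy of -18.4 kcal/mol at B3LYP-D3(BJ)/def2-TZVP//B3LYP-D3(BJ)/def2-SVP in the gas phase, in electronic energy, between the separate, relaxed molecules of the two sides. How large is the gap, and in which direction? With B3LYP-D3(BJ)/def2-SVP as the reference, B3LYP-D3(BJ)/def2-TZVP//B3LYP-D3(BJ)/def2-SVP gives a barrier, counted from the separated molecules, that is 4.9 kcal/mol higher, in electronic energy in the gas phase.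

A sceptic next asks for a different basis set and a different name of level: what does B3LYP/6-31G(d) make of these structures? Here the saddle point comes out with a 30.8 kcal/mol barrier at B3LYP/6-31G(d)//B3LYP-D3(BJ)/def2-SVP in the gas phase, in electronic energy, above the separated molecules. The step as a whole has a reaction energy of -13.9 kcal/mol at B3LYP/6-31G(d)//B3LYP-D3(BJ)/def2-SVP in the gas phase, in electronic energy, between the separate, relaxed molecules of the two sides. Again the gap has to be stated: with B3LYP-D3(BJ)/def2-SVP as the reference, B3LYP/6-31G(d)//B3LYP-D3(BJ)/def2-SVP gives a barrier, counted from the separated molecules, that is 11.9 kcal/mol higher, in electronic energy in the gas phase.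

A further functional remains on that same basis set, so what of M06-2X/6-31G(d)? Its single point brings a 20.9 kcal/mol barrier at M06-2X/6-31G(d)//B3LYP-D3(BJ)/def2-SVP in the gas phase, in electronic energy, above the separated molecules. For the step as a whole it brings a reaction energy of -34.2 kcal/mol at M06-2X/6-31G(d)//B3LYP-D3(BJ)/def2-SVP in the gas phase, in electronic energy, between the separate, relaxed molecules of the two sides. The last gap to be asked for is this one: with B3LYP-D3(BJ)/def2-SVP as the reference, M06-2X/6-31G(d)//B3LYP-D3(BJ)/def2-SVP gives a barrier, counted from the separated molecules, that is 2.0 kcal/mol higher, in electronic energy in the gas phase. Outside that comparison, ωB97M-V/def2-TZVP, which benchmarks usually find more accurate, gives this step a barrier of 23.9 kcal/mol and a reaction energy of -29.8 kcal/mol on the same geometries.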